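Let us start with what stays the same in both reactions. The azide `C[Si](C)(C)N=[N+]=[N-]` meets a terminal alkyne. Take the ethyl member, `C[Si](C)(C)[N:3]=[N+:4]=[N-:5].CC[C:9]#[CH:7]>>CC[c:9]1[n:5][n:4][n:3]([Si](C)(C)C)[cH:7]1`, and you can read the event off the drawing. N3, the nitrogen that carries the silicon, bonds to C7, the alkyne carbon with the hydrogen. N5, the far end of the azide, bonds to C9, the other alkyne carbon. Two bonds form, N3-C7 and N5-C9, and a ring of five atoms closes, with the trimethylsilyl group on N3.

What is changed? Only the group on C9: ethyl in `[CH:7]#[C:9]CC`, methylthio in `[CH:7]#[C:9]SC`. Notice where that puts it. C9 gains a bond in this step, and the group sits directly on that reacting atom.

That leaves you with three questions. What happens to the barrier? How do the two new bonds stand at each transition state? Where does each step end?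

Start with the barrier. For the energies, note that barriers are counted from the separated molecules; unless something else is named they are given in electronic energy, in the gas phase, at ωB97M-V/def2-TZVP//B3LYP-D3(BJ)/def2-SVP. Going from the ethyl member to the methylthio member lowers the barrier in electronic energy above the separated molecules at ωB97M-V/def2-TZVP//B3LYP-D3(BJ)/def2-SVP in the gas phase by 2.0 kcal/mol, from 22.6 kcal/mol to 20.6 kcal/mol.

Now go to the two transition states and take the bonds one at a time. Bond orders are Wiberg bond orders in the IAO basis, at B3LYP-D3(BJ)/def2-SVP. Begin with N5-C9, the new bond on the carbon that carries the group, and then move to N3-C7, on the carbon with the hydrogen. How far has each of them come in the two members? The two members are about the same in the mean share of their change in bond order that the two forming bonds have made, the share of its change in bond order that N3-C7 has made and the share of its change in bond order that N5-C9 has made, all at the transition state.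

What about the two bonds within one member? Take the ethyl member: at the transition state of the ethyl member, N3-C7 and N5-C9 are about equally far along. Now ask how evenly the bonds change in each member: the synchronicity at the transition state of the ethyl member, 0.98, is larger than that at the transition state of the methylthio member, 0.89. And where do these saddle points lie on the path? The transition state is early in both members.

You still have the end of the step to look at, with the five-membered ring in place. The reaction energy in electronic energy between the separate, relaxed molecules of the two sides at ωB97M-V/def2-TZVP//B3LYP-D3(BJ)/def2-SVP in the gas phase for the ethyl member, -66.9 kcal/mol, and that for the methylthio member, -66.9 kcal/mol, are about the same.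

Now set beside the first pair of barriers a second pair, and judge for yourself: the barrier in electronic energy above the separated molecules at B3LYP-D3(BJ)/def2-SVP in the gas phase for the ethyl member, 17.2 kcal/mol, is higher than that for the methylthio member, 15.3 kcal/mol.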